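Read as drawn, `CC(C)[C:7]([O:1][CH2:9][CH:2]=[CH2:8])=[S:3]>>CC(C)[C:7](=[O:1])[S:3][CH2:8][CH:2]=[CH2:9]` has an isopropyl group on C7, a carbon that also bears O1 and a double bond to S3. O1 carries an allyl chain through C9, with C2 next and C8 at its end, and none of the three carries a substituent. The step drawn here, read from left to right, is a concerted [3,3] rearrangement of an O-allylic thiono compound to the S-allylic thiolo compound. S3-C8 forms and O1-C9 breaks; C7-O1 rises to a double bond and S3-C7 drops to a single bond, while C9-C2 rises to a double bond and C2-C8 drops to a single bond. In the calculation the saddle point holds the reacting atoms in a ring of six atoms, a boat.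

From the structures one would expect the swap of a weak carbon-sulfur pi bond for a strong carbon-oxygen pi bond to outweigh the swap of a carbon-oxygen single bond for a weaker carbon-sulfur single bond. The forecaster reasoned that the product should lie downhill. The isopropyl group was expected to stay a spectator. The forecaster reasoned that large and polarizable sulfur should start the new bond at long range with modest repulsion. It expected the boat to add a cost over the most relaxed arrangement.

How high, then, is the saddle point? The level is ωB97M-V/def2-TZVP//B3LYP-D3(BJ)/def2-SVP in the gas phase and the energies are given in electronic energy, unless something else is named; a barrier is counted from the reactant at its lowest located minimum. The calculation gives a barrier in electronic energy above the reactant at its lowest located minimum at ωB97M-V/def2-TZVP//B3LYP-D3(BJ)/def2-SVP in the gas phase that comes to 32.9 kcal/mol. The blind forecast of 31.0 kcal/mol for the barrier in electronic energy above the reactant at its lowest located minimum at ωB97M-V/def2-TZVP//B3LYP-D3(BJ)/def2-SVP in the gas phase was 1.9 kcal/mol too low, which counts as a hit.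

The path also has a starting point of its own, the minimum at its reactant end, which yields a barrier in electronic energy above the minimum at the reactant end of the path at ωB97M-V/def2-TZVP//B3LYP-D3(BJ)/def2-SVP in the gas phase that comes to 32.8 kcal/mol.

The next question is what the same structures give under other functionals. With the saddle point and the minima on both sides kept as optimised at B3LYP-D3(BJ)/def2-SVP, the barrier in electronic energy above the reactant at its lowest located minimum in the gas phase comes to 27.6 kcal/mol at B3LYP-D3(BJ)/def2-SVP, 34.4 kcal/mol at M06-2X/6-31G(d), 29.1 kcal/mol at PBE0-D3(BJ)/def2-TZVP, 32.7 kcal/mol at ωB97X-D/def2-TZVP and 32.9 kcal/mol at ωB97M-V/def2-TZVP. Each of these can then be put beside the level of the geometry. Set against B3LYP-D3(BJ)/def2-SVP, PBE0-D3(BJ)/def2-TZVP//B3LYP-D3(BJ)/def2-SVP raises the barrier, counted from the reactant at its lowest located minimum, by 1.5 kcal/mol, both in electronic energy in the gas phase. In the same way, set against B3LYP-D3(BJ)/def2-SVP, ωB97X-D/def2-TZVP//B3LYP-D3(BJ)/def2-SVP raises the barrier, counted from the reactant at its lowest located minimum, by 5.1 kcal/mol, both in electronic energy in the gas phase. Likewise, set against B3LYP-D3(BJ)/def2-SVP, M06-2X/6-31G(d)//B3LYP-D3(BJ)/def2-SVP raises the barrier, counted from the reactant at its lowest located minimum, by 6.8 kcal/mol, both in electronic energy in the gas phase.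

The continuum media come last. Going from the gas phase to a conductor-like polarizable continuum model of toluene at B3LYP-D3(BJ)/def2-SVP, in electronic energy, moves the barrier, counted from the reactant at its lowest located minimum, by 0.6 kcal/mol, which counts as about the same, and going from the gas phase to the SMD (solvation model based on density) continuum model of toluene at B3LYP-D3(BJ)/def2-SVP, in electronic energy, moves the barrier, counted from the reactant at its lowest located minimum, by 0.6 kcal/mol, which counts as about the same. For the polar medium, going from the gas phase to a conductor-like polarizable continuum model of acetonitrile at B3LYP-D3(BJ)/def2-SVP, in electronic energy, lowers the barrier, counted from the reactant at its lowest located minimum, by 1.1 kcal/mol, and going from the gas phase to the SMD (solvation model based on density) continuum model of acetonitrile at B3LYP-D3(BJ)/def2-SVP, in electronic energy, lowers the barrier, counted from the reactant at its lowest located minimum, by 1.1 kcal/mol.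

Where does the step lead? The path carries a reaction energy of -11.6 kcal/mol in electronic energy between the minima at the two ends of the path at B3LYP-D3(BJ)/def2-SVP in the gas phase. It also carries a reaction energy of -12.9 kcal/mol in electronic energy between the minima at the two ends of the path at ωB97M-V/def2-TZVP//B3LYP-D3(BJ)/def2-SVP in the gas phase. The molecules show a reaction energy of -13.7 kcal/mol in electronic energy between the separate, relaxed molecules of the two sides at ωB97M-V/def2-TZVP//B3LYP-D3(BJ)/def2-SVP in the gas phase. The blind forecast of -17.0 kcal/mol for the reaction energy in electronic energy between the separate, relaxed molecules of the two sides at ωB97M-V/def2-TZVP//B3LYP-D3(BJ)/def2-SVP in the gas phase was 3.3 kcal/mol too low.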